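Let us put both reactions on the board and read what is drawn. The first is `O[CH:5]=[CH2:8].CC[CH:1]=O>>CC[C:1](=O)[CH2:8][CH2:5]O`, the second `O[CH:5]=[CH2:8].[H]/N=C(/N)[CH:1]=O>>[H]/N=C(/N)[C:1](=O)[CH2:8][CH2:5]O`. The enol `[CH2:8]=[CH:5]O` is common to both. It carries its hydroxyl group on C5, and C8 is its methylene end. The other reactant is an aldehyde, `CC[CH:1]=O` in the ethyl member and `[H]/N=C(/N)[CH:1]=O` in the carbamimidoyl member. In each, C1 bears the carbonyl oxygen, the hydrogen H1 and the group that we vary. Between reactants and product, C8-C1 forms, C5-H1 forms, C1-H1 breaks, and C5-C8 drops to a single bond. The four reacting atoms make a ring of four at the transition state. The varied group stands directly on C1, an atom that takes on one bond and gives up another.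

What would one expect from the structures alone? The forecaster pictured the enol as the electron-rich partner and C1 as the electron-poor one. It reasoned that a more electrophilic C1 should bring the barrier down. The forecaster thought that the ethyl group would push density toward C1 and make it a poorer acceptor for C8. It argued that the carbamimidoyl group would put an imine carbon next to the carbonyl and withdraw from C1 on balance, while the amino group was thought to feed mainly the imine bond. It also expected, mistakenly, that conjugation would spread the negative charge growing on the carbonyl oxygen; in fact no π resonance form carries that charge into the carbamimidoyl group. The forecaster expected the carbamimidoyl member to have the lower barrier by a clear but limited gap.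

Before any energy goes on the board, our convention: the level is B3LYP-D3/TZVP in the gas phase and the energies are given in electronic energy, unless something else is named; a barrier is counted from the separate reactants, each as the data set optimised it on its own. The energies are the RGD1 data set's own, at B3LYP-D3/TZVP; the set assigned each saddle point to its reaction with a trained classifier and reports no path followed from any of them at a DFT level; bond orders and charges are ours, at B3LYP-D3(BJ)/def2-SVP on the data set's geometries. On which member sits where, the blind forecast that the carbamimidoyl member would have the lower barrier holds: the barrier in electronic energy at B3LYP-D3/TZVP in the gas phase (above the separate reactants, each as the data set optimised it on its own) for the ethyl member, 48.5 kcal/mol, is higher than that for the carbamimidoyl member, 45.6 kcal/mol. As to the size of the difference: the blind forecast of 3.0 kcal/mol for the gap by which the carbamimidoyl member would lie below the other, both barriers taken in electronic energy at B3LYP-D3/TZVP in the gas phase (above the separate reactants, each as the data set optimised it on its own), came out 0.1 kcal/mol too large, which counts as a hit. Written from one member to the other, the barrier in electronic energy at B3LYP-D3/TZVP in the gas phase (above the separate reactants, each as the data set optimised it on its own) of the ethyl member lies 2.9 kcal/mol above that of the carbamimidoyl member.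

Now we look at each saddle point, and we need a word on bookkeeping: the charges are IAO charges and the bond orders are of Wiberg's kind, in the IAO basis, at B3LYP-D3(BJ)/def2-SVP on the data set's geometries. The group stands on C1. The bond we ask about next is C8-C1. In the calculation, C8-C1 has made 75% of its change in bond order at the transition state of the ethyl member, and C8-C1 has made 80% of its change in bond order at the transition state of the carbamimidoyl member. Within the ethyl member, C8-C1 is further along than C5-H1 at the transition state of the ethyl member, and at the transition state of the ethyl member, C1-H1 is less advanced than C8-C1. Within the carbamimidoyl member, at the transition state of the carbamimidoyl member, C8-C1 is further along than C5-H1, and C8-C1 is further along than C1-H1 at the transition state of the carbamimidoyl member. For the two bonds to H1 and for C5, the two members are about the same in the share of its change in bond order that C5-H1 has made, the share of its change in bond order that C1-H1 has made and the charge on C5, all at the transition state. On the atom that carries the varied group, the charge on C1 at the transition state of the carbamimidoyl member, 0.20 e, is more negative than that at the transition state of the ethyl member, 0.25 e. Its new neighbour carries -0.34 e on C8 at the transition state of the ethyl member and -0.32 e on C8 at the transition state of the carbamimidoyl member. On the position of the saddle point, the transition state is central in both members. That leaves the product side, where the reaction energy in electronic energy at B3LYP-D3/TZVP in the gas phase (between the molecules of the two sides, each as the data set optimised it on its own) for the carbamimidoyl member, -27.4 kcal/mol, and that for the ethyl member, -27.5 kcal/mol, are about the same.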